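Read across `COC(=O)[C:2]#[N+:6][N-:7]C.c1cncc(C[C:9]#[CH:3])c1>>COC(=O)[c:2]1[n:6][n:7](C)[c:9](Cc2cccnc2)[cH:3]1`, the bonds to be made are C2-C3 and N7-C9, and the bonds to be broken are none as drawn. As drawn, from left to right, this step is a 1,3-dipolar cycloaddition of a nitrile imine to an alkyne.

The nitrile imine `C[N-:7][N+:6]#[C:2]C(=O)OC` is an open chain in which C2 is triple-bonded to N6. Its formal charges stand on two adjacent nitrogens: plus on N6, minus on N7. C2 carries the methyl ester group, and N7 carries a methyl group. The alkyne `[CH:3]#[C:9]Cc1cccnc1` is terminal: C3 bears its hydrogen, and C9 bears a methylene group that links it to a pyridine ring, at a ring carbon meta to the ring nitrogen.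

On the right stands one molecule, `COC(=O)[c:2]1[cH:3][c:9](Cc2cccnc2)[n:7](C)[n:6]1`, a pyrazole whose five-membered ring runs through C2, N6, N7, C9 and C3. Its formal charges are gone from N6 and N7. C2-N6 and C3-C9, each triple on the left, are ring bonds on the right and are drawn there as aromatic ring bonds of the pyrazole. The new bond C2-C3 joins the carbon with the ester group to the terminal alkyne carbon. The new bond N7-C9 joins the methylated nitrogen to the alkyne carbon with the methylene group, which places that group on the ring carbon next to N7.

Energies, geometries and harmonic frequencies alike come from B3LYP-D3(BJ)/def2-SVP, gas phase; in this class two molecules become one; both reaction energies are taken between the separate, relaxed molecules of the two sides, the reactant side's energy being taken off the product side's. For this step the calculation gives a reaction energy of -115.7 kcal/mol in electronic energy and of -109.8 kcal/mol with zero-point energy: its correction is +5.9 kcal/mol. Every vibration keeps some energy even at absolute zero, its zero-point energy; one molecule made from two has more vibrations than the two had together. Over 22,029 computed steps of every class in which two molecules become one (up to 28 non-hydrogen atoms), the corrections centre on a median of +4.5 kcal/mol, with four in five between +3.4 kcal/mol and +5.6 kcal/mol; for a similar step of a class not counted here: add 4.5 kcal/mol to its electronic reaction energy; margin 1.1 kcal/mol. That count is mostly of cycloadditions, though, and a whole class of any kind can lie outside its margin. Among 384 counted steps of this class the median correction is +5.8 kcal/mol; +5.3 kcal/mol to +7.0 kcal/mol holds four in five; this step lies inside that range. On a further step of the class the estimate of the reaction energy with zero-point energy is its electronic reaction energy plus 5.8 kcal/mol, give or take 1.2 kcal/mol, as far as that range reaches from the median; both margins are on the correction between the two kinds of energy, neither on the level's own error. For this step the count of molecules alone leads to -111.2 kcal/mol, the calculation to -109.8 kcal/mol: a gap of 1.4 kcal/mol, outside the count's margin of 1.1 kcal/mol. By the class's rule the estimate is -115.7 kcal/mol plus 5.8 kcal/mol, or -109.9 kcal/mol: a gap of 0.1 kcal/mol to the computed -109.8 kcal/mol, inside that rule's margin of 1.2 kcal/mol; the nearer estimate is the class's.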